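Methyl member: `C[C@@H:1]1[CH2:9][C:2](=O)[O:8]1>>C[CH:1]=[CH2:9].O=[C:2]=[O:8]`
Propyl member: `CCC[C@H:1]1[CH2:9][C:2](=O)[O:8]1>>CCC[CH:1]=[CH2:9].O=[C:2]=[O:8]`

As drawn, from left to right, either reaction is a loss of carbon dioxide from a beta-lactone ([2+2] cycloreversion to an alkene).

The single change between the two: the group on C1 is methyl in the methyl member and a straight propyl chain in the propyl member. The ring atoms and their connections are the same in both. Each reactant has a four-membered ring of three carbons and one oxygen. Going round it, C1 carries the varied group and one hydrogen, C9 is a methylene, C2 is the carbonyl carbon, and O8 is the ring oxygen, bonded to C2 and C1. The varied group sits directly on C1, a reacting atom. In both reactions C9-C2 breaks and C1-O8 breaks; no new bond forms between separate atoms. C9-C1 rises to a double bond, and O8-C2 rises to a double bond. The products are carbon dioxide, holding C2 and O8, and an alkene holding C1 and C9: propene from the methyl member, and pentene with its double bond at the chain end from the propyl member.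

One set of geometries, from B3LYP-D3(BJ)/def2-SVP, serves both levels; a barrier means, for both members, the height above the reactant at its lowest located minimum; no lower barrier is named where the two lie within 1.0 kcal/mol; the barriers are told in electronic energy, in the gas phase. The methyl member comes to a barrier of 37.1 kcal/mol at B3LYP-D3(BJ)/def2-SVP, the propyl member to one of 36.0 kcal/mol; the propyl member's is the lower by 1.1 kcal/mol. The barriers at B3LYP-D3(BJ)/def2-TZVP are 34.0 kcal/mol for the methyl member and 33.0 kcal/mol for the propyl member; with 1.0 kcal/mol between the two, the barriers are too close to call. The change from B3LYP-D3(BJ)/def2-SVP to B3LYP-D3(BJ)/def2-TZVP moves the methyl member's barrier by -3.1 kcal/mol and the propyl member's by -3.0 kcal/mol; the gap between the two, counted as the propyl member's barrier less the methyl member's, changes from -1.1 kcal/mol to -1.0 kcal/mol, by 0.1 kcal/mol. With 196 pairs of 106 reactions of this class counted, 3.4 kcal/mol is the median size of a barrier's move and 0.5 kcal/mol that of a gap's; eight of ten gaps move by 1.0 kcal/mol or less; where the gap is called at B3LYP-D3(BJ)/def2-SVP, in 151 pairs, the order holds at B3LYP-D3(BJ)/def2-TZVP in 140, turns in none and is too close to call in 11; this pair is one of those counted. When a further pair of the class is taken up, the gap at B3LYP-D3(BJ)/def2-SVP stands for the gap at B3LYP-D3(BJ)/def2-TZVP, give or take 1.0 kcal/mol in eight cases of ten; a single barrier is another matter: its median move, 3.4 kcal/mol, is at least twice the gap's, 0.5 kcal/mol; none of these numbers says how accurate either level is. For this pair the gap's move is 0.1 kcal/mol: within the 1.0 kcal/mol of eight in ten; the propyl member has the lower barrier at B3LYP-D3(BJ)/def2-SVP; at B3LYP-D3(BJ)/def2-TZVP the two are too close to call.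

How often such an estimate holds was counted on some computed cases of the class; for further cases it may hold less often.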